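`C[B:3](C)[C@H:8]1[CH:1]=[CH:6][C:2](C2CC2)=[CH:9]1`

Take the two bonds that have to be made and broken, B3-C1 and B3-C8, and find them in the reaction: `C[B:3](C)[C@H:8]1[CH:1]=[CH:6][C:2](C2CC2)=[CH:9]1>>C[B:3](C)[C@@H:1]1[CH:8]=[CH:9][C:2](C2CC2)=[CH:6]1`. The step drawn here, read from left to right, is a [1,5]-sigmatropic shift of a boryl group around a cyclopentadiene ring. The two sides of this step are mirror images of one molecule, which a drawing without stereo marks does not show: the step is degenerate. What is the reactant? It is a five-membered carbon ring, running C8, C1, C6, C2, C9 and back to C8, with double bonds drawn at C1-C6 and C2-C9. C8 is the one saturated ring carbon. What does it bear? A hydrogen and the boron B3, and B3 carries two methyl groups. Its ring neighbour C1 bears a single hydrogen. You will also find a cyclopropyl group on C2, the ring carbon between C6 and C9. Now look at the boron: B3-C8 breaks and B3-C1 forms. What has to happen to the double bonds? C1-C6 drops to a single bond, C2-C9 drops to a single bond, C8-C9 rises to a double bond and C6-C2 rises to a double bond. In the product, C1 is the saturated ring carbon, bearing its hydrogen and B3, and C8 bears a hydrogen alone. Gas phase, electronic energies, barriers from the reactant at its lowest located minimum; the geometries come from B3LYP-D3(BJ)/def2-SVP. At M06-2X/def2-TZVP this step's barrier is 3.9 kcal/mol, at ωB97M-V/def2-TZVP 4.9 kcal/mol: a move by +1.0 kcal/mol. In its class 92 steps are computed alike, median move +0.9 kcal/mol; between +0.1 kcal/mol and +1.4 kcal/mol fall eight of ten moves: this step lies inside that span. For a next step computed alike expect the barrier at ωB97M-V/def2-TZVP within 0.8 kcal/mol of its barrier at M06-2X/def2-TZVP plus the class's median: the sum lay that near in eight of ten or more of the steps counted. If nothing is added, this step's barrier at M06-2X/def2-TZVP is 1.0 kcal/mol off the one at ωB97M-V/def2-TZVP; adding the median gives 4.8 kcal/mol and leaves 0.1 kcal/mol: within the allowance. None of the 92 steps counted is this step.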